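`CO[C:7]1=[C:8](F)[CH2:1][N:3]=[N:9][CH2:5]1`

A methoxy group on C7 and a fluorine atom on C8 stand next to the reacting atoms in `CO[C:7]1=[C:8](F)[CH2:1][N:3]=[N:9][CH2:5]1>>CO[C:7]([C:8](F)=[CH2:1])=[CH2:5].[N:3]#[N:9]`. As drawn, from left to right, this step is a retro-Diels-Alder loss of dinitrogen from a 3,6-dihydropyridazine to a diene. The reactant `CO[C:7]1=[C:8](F)[CH2:1][N:3]=[N:9][CH2:5]1` is a six-membered ring of four carbons and two nitrogens, with C7 and C8 joined by a carbon-carbon double bond and N3 and N9 by a nitrogen-nitrogen double bond. C1 and C5 are methylene carbons, each bearing two hydrogens and no other group; C1 is bonded to C8 and N3, C5 to C7 and N9. Two bonds break, C1-N3 and C5-N9. C1-C8 rises to a double bond, C7-C5 rises to a double bond, and C8-C7 drops to a single bond. The products are the open-chain diene `[CH2:1]=[C:8](F)[C:7](=[CH2:5])OC`, with methylene ends at C1 and C5, and dinitrogen, `[N:3]#[N:9]`, whose N9-N3 bond is drawn triple. Barriers are told in electronic energy, at B3LYP-D3(BJ)/def2-SVP; each barrier stands above the reactant at its lowest located minimum; the geometries are those optimised in the gas phase, and a solvent model enters by single-point energies on them. For this step a barrier of 12.4 kcal/mol in the gas phase stands beside one of 12.2 kcal/mol in a conductor-like polarizable continuum model of acetonitrile, a shift of -0.2 kcal/mol with the change of medium. Taking the 345 counted steps of the class together, the median shift of the barrier is +1.9 kcal/mol; eight of ten lie between +0.8 kcal/mol and +2.3 kcal/mol; this step is one of the counted; it lies below that span. If a further step of this class is in question, add 1.9 kcal/mol to its barrier in the gas phase to estimate the one in the conductor-like model of acetonitrile, the margin being 1.1 kcal/mol, the farthest that the span runs from its median; the margin is on the shift alone, not on how true the continuum model is; with 1.1 kcal/mol of margin on 1.9 kcal/mol, eight cases of ten share the sign of the shift, while its size runs from +0.8 kcal/mol to +2.3 kcal/mol. For the step at hand, 12.4 kcal/mol plus 1.9 kcal/mol gives 14.3 kcal/mol; computed in the conductor-like model of acetonitrile, the barrier is 12.2 kcal/mol; the two lie 2.1 kcal/mol apart, outside the margin; had nothing been added, only 0.2 kcal/mol would lie between the two: this step is served better without the rule.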